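Note to self, starting with what sits on the reacting atoms of `[CH2:9]=[N+:3]=[N-:2].COB(OC)[C:6]#[CH:7]>>COB(OC)[C:6]1=[CH:7][N:2]=[N:3][CH2:9]1`: C6 of the alkyne bears the dimethoxyboryl group, C7 bears one hydrogen, and C9 of diazomethane bears two hydrogens. As drawn, from left to right, this step is a 1,3-dipolar cycloaddition of a diazo compound to an alkyne. Diazomethane, `[CH2:9]=[N+:3]=[N-:2]`, is a chain of three atoms: C9 double-bonded to N3, which holds the formal plus charge, and N3 double-bonded to N2, which holds the formal minus charge. The other partner, `[CH:7]#[C:6]B(OC)OC`, is a terminal alkyne, with C6 and C7 joined by the triple bond and boron attached directly to C6. Two bonds form: C9-C6 joins the diazo carbon to the boron-bearing alkyne carbon, and N2-C7 joins the terminal nitrogen to the hydrogen-bearing alkyne carbon. C6-C7 drops to a double bond, and C9-N3 drops to a single bond. New in the product, `COB(OC)[C:6]1=[CH:7][N:2]=[N:3][CH2:9]1`, is a five-membered ring, with both formal charges gone and C9 now a ring methylene. Both barriers are electronic energies in the gas phase, counted from the complex of the two partners, on geometries from B3LYP-D3(BJ)/def2-SVP. This step's barrier reads 19.7 kcal/mol at M06-2X/def2-TZVP and 18.7 kcal/mol at ωB97M-V/def2-TZVP, a move by -1.0 kcal/mol. In its class the 54 steps computed alike have a median move of -1.5 kcal/mol; between -2.1 kcal/mol and -1.1 kcal/mol fall eight of ten moves: this step lies over the upper end of that span. The barrier at ωB97M-V/def2-TZVP of a next step computed alike is estimated by its barrier at M06-2X/def2-TZVP with the class's median added, give or take 0.6 kcal/mol: of the steps counted, eight of ten or more bear that out. On this step itself the barrier at M06-2X/def2-TZVP lies 1.0 kcal/mol from the one at ωB97M-V/def2-TZVP; the median added brings it to 18.2 kcal/mol, 0.5 kcal/mol away: within the allowance; the allowance is the longer of the span's two sides from the median, so a step beyond the end nearer the median can still lie within the allowance. This step is itself among the 54 steps counted.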